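The ring in which the bonds change has six atoms at the saddle point, it is a boat, and it comes from this reaction: `FC(F)(F)[C:2]([CH2:9][CH2:3][C:1](c1ccccc1)=[CH2:5])=[CH2:7]>>FC(F)(F)[C:2](=[CH2:9])[CH2:7][CH2:5][C:1](c1ccccc1)=[CH2:3]`. Take the left side. There are two alkenes. C2 carries a trifluoromethyl group and is double-bonded to the methylene end C7. C1 carries a phenyl group and is double-bonded to the methylene end C5. Between C2 and C1 run two methylene carbons, C9 and C3, joined by a single bond. Walk along the chain from one end and you pass C7, C2, C9, C3, C1, C5: six carbons, with a double bond at each end and the C3-C9 single bond in the middle. That is the layout of a Cope rearrangement, and the drawn product shows that outcome. C5-C7 forms, joining the two methylene ends. C3-C9 breaks. C1-C3 rises to a double bond, and C9-C2 rises to a double bond. C5-C1 drops to a single bond, and C2-C7 drops to a single bond.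

Now the right side. The product has the trifluoromethyl carbon C2 double-bonded to C9 and the phenyl carbon C1 double-bonded to C3, with C7 and C5 as the pair of methylene carbons between them. Strip off the labels and the two sides are one and the same compound: each is a phenyl-bearing alkene tied through two methylene carbons to a trifluoromethyl-bearing alkene. So the methylene ends of the reactant become the chain of the product, and the chain carbons become the ends. How high is the pass between these two identical compounds?

Energies are electronic, at B3LYP-D3(BJ)/def2-SVP; the barrier is counted from the minimum at the reactant end of the path; each number in a solvent rests on single points at the gas-phase geometries and is set against the gas phase; 0.5 kcal/mol or less counts as about the same. The calculation gives the rearrangement a barrier of 37.7 kcal/mol in the gas phase. The phenyl group stays on C1 through the whole shift. For acetonitrile, the conductor-like model lowers the barrier by 1.6 kcal/mol; SMD lowers it by 1.9 kcal/mol. The trifluoromethyl group stays on C2 through the whole shift. For toluene, the conductor-like model lowers the barrier by 0.9 kcal/mol; SMD lowers it by 0.8 kcal/mol. Acetonitrile leaves the barrier 0.7 kcal/mol below where toluene leaves it, both in the conductor-like model. The charges are IAO charges. The labelled atoms are the six chain carbons as drawn, namely C1 with its phenyl group, C2 with its trifluoromethyl group and the methylene carbons C3, C5, C7 and C9, and the bonds that change at them are C5-C7, which forms, C3-C9, which breaks, C1-C3 and C9-C2, which rise to double bonds, and C5-C1 and C2-C7, which drop to single bonds. At the transition state the labelled atoms bear about as much charge, signs aside, as at the reactant end of the path. Take 100 steps computed alike whose labelled atoms bear about as much charge, signs aside, at the transition state: acetonitrile in the conductor-like model lowers the barrier in 51 of them, leaves it about the same in 33 and raises it in 16; this step is among the 51 with the lower barrier; in SMD acetonitrile lowers this step's barrier.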